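In `C1C[C:1](=[CH2:6])[C:5]1=[CH2:4].c1coc([C:3](c2ccco2)=[S:7])c1>>c1coc([C:3]2(c3ccco3)[CH2:4][C:5]3=[C:1](CC3)[CH2:6][S:7]2)c1`, the bonds to be made are C4-C3 and C6-S7. C5-C1 rises to a double bond, while C4-C5, C1-C6 and C3-S7 each drop to a single bond. As drawn, from left to right, this step is a hetero-Diels-Alder reaction of a diene with a thiocarbonyl compound. Partner A is `[CH2:4]=[C:5]1CC[C:1]1=[CH2:6]`, which bears C1, C4, C5 and C6, and partner B is `[S:7]=[C:3](c1ccco1)c1ccco1`, which bears C3 and S7. C4 and C6 are the methylene ends of the two exocyclic double bonds, and C1 and C5 are neighbours in the four-membered ring. The thiocarbonyl carbon C3 bears two furan rings, and S7 has C3 as its sole neighbour. The product holds a new six-membered ring with one sulfur atom, fused to the four-membered ring of the diene. Do the two new bonds form in a single passage, or through an intermediate? How far has each come at the saddle point?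

Along the path the bonds change in one stage. The saddle point, with a single imaginary frequency of 298i cm-1, has lengths of 2.49 Å for C4-C3 and 2.11 Å for C6-S7 at the transition state. The path ends with C4-C3 measuring 1.55 Å at the product end of the path and C6-S7 measuring 1.84 Å. By bond order is meant the Wiberg bond order in the IAO basis, by charge the IAO charge, at B3LYP-D3(BJ)/def2-SVP. In these terms, the bond order of C4-C3 at the transition state, 0.27, is smaller than that of C6-S7, 0.63. C4-C3 has covered 27% of the way to its product bond order at the transition state, and C6-S7 has covered 64% of the way to its product bond order. Along the path C4-C3 lags behind C6-S7. Where between reactant and product does this structure lie? The transition state is central, with a synchronicity of 0.60 at the transition state.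

Which partner gives electrons to the other? The frontier orbitals can pair up in two ways, and the gap from the HOMO of partner B to the LUMO of partner A at B3LYP-D3(BJ)/def2-SVP, 4.7 eV, is larger than the gap from the HOMO of partner A to the LUMO of partner B at B3LYP-D3(BJ)/def2-SVP, 3.5 eV. At the saddle point, partner A has given up 0.12 e of charge at the transition state, and partner B has taken up 0.12 e of charge at the transition state.

How high is the climb? What follows is electronic energy at ωB97M-V/def2-TZVP on geometries from B3LYP-D3(BJ)/def2-SVP in the gas phase, with each barrier counted from the separated molecules, wherever nothing else is named. The step has a barrier that comes to 12.2 kcal/mol above the separated molecules, in electronic energy at ωB97M-V/def2-TZVP//B3LYP-D3(BJ)/def2-SVP in the gas phase. What does it cost to bend each partner into shape, and what does their contact return? In the calculation, the 20.1 kcal/mol of electronic energy to distort partner A, the 6.5 kcal/mol of electronic energy to distort partner B and the electronic interaction energy of -19.6 kcal/mol between them add up to the barrier of 7.0 kcal/mol in electronic energy above the separated molecules at B3LYP-D3(BJ)/def2-SVP in the gas phase. The step closes with a reaction energy that comes to -36.3 kcal/mol between the separate, relaxed molecules of the two sides, in electronic energy at ωB97M-V/def2-TZVP//B3LYP-D3(BJ)/def2-SVP in the gas phase.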